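At the reactant end of the path stand the two species on the left of this scheme: `CC(=O)[N-:3]/[N+:4](C)=[N:9]/C(F)F.CO[C:7]#[CH:8]>>CO[C:7]1=[CH:8][N:3](C(C)=O)[N:4](C)[N:9]1C(F)F`.

The step drawn here, read from left to right, is a 1,3-dipolar cycloaddition of an azimine to an alkyne.

Trust nothing yet but the drawing, and read it atom by atom. Three nitrogens form a chain: N3, N4, N9. N3 carries the acetyl group and a formal negative charge. N4 carries a methyl group and a formal positive charge, and a double bond joins it to N9. N9 carries the difluoromethyl group. In the other molecule, C7 carries the methoxy group, C8 carries a hydrogen, and a triple bond joins the two. The left side holds no ring.

Now the right side. Every atom from the left reappears there, and the formal charges are gone. C7, C8, N3, N4 and N9 make one ring of five atoms. Two bonds form: N9-C7 closes onto the carbon bearing the methoxy group, and N3-C8 closes onto the carbon bearing the hydrogen. N9-N4 drops to a single bond. C7 and C8 stay joined, by a double bond in the ring as drawn. Each nitrogen now has three neighbours: N3 has the acetyl carbon, N4 and C8; N4 has N3, N9 and its methyl group; N9 has N4, C7 and the difluoromethyl carbon.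

That is all the drawing can vouch for. Every further claim needs a calculation behind it.

What follows is electronic energy at B3LYP-D3(BJ)/def2-SVP in the gas phase wherever nothing else is named, with each barrier counted from the complex of the two partners. Bond orders are Wiberg bond orders in the IAO basis.

What separates N9 from C7, and N3 from C8, partway along the path? In the calculation, 25% into the stretch of the path in which the bonds change, the electronic energy at B3LYP-D3(BJ)/def2-SVP in the gas phase stands at 12.6 kcal/mol above the complex of the two partners; N9-C7 is 2.29 Å long (bond order 0.15), N3-C8 is 2.46 Å long (0.13).

Where on the path does the transition state lie? Along the computed path, the transition state comes at 40% of the stretch of the path in which the bonds change.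

How far have the bond changes come at that point? Judged by how far the bond changes have come, the transition state is early.

And how high is that saddle point, in plain figures? The calculation finds a barrier in electronic energy above the complex of the two partners at B3LYP-D3(BJ)/def2-SVP in the gas phase that comes to 14.5 kcal/mol. Beside it stands a barrier in electronic energy above the complex of the two partners at ωB97M-V/def2-TZVP//B3LYP-D3(BJ)/def2-SVP in the gas phase that comes to 17.2 kcal/mol.

The path runs in one stage.

That leaves the far side of the saddle point: what do N9 with C7, and N3 with C8, show there? On the path as computed, 74% into the stretch of the path in which the bonds change, the electronic energy at B3LYP-D3(BJ)/def2-SVP in the gas phase stands at 6.8 kcal/mol below the complex of the two partners; N9-C7 is 1.74 Å long (bond order 0.76), N3-C8 is 1.88 Å long (0.71).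

The point at 74% of that stretch is not the path's end: its energy stands 60.2 kcal/mol above the minimum at the product end of the path. The step as a whole carries a -67.0 kcal/mol reaction energy in electronic energy between the minima at the two ends of the path at B3LYP-D3(BJ)/def2-SVP in the gas phase.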